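The bonds to be made and broken can be read from the drawn reaction `FC(F)(F)[C:4]#[CH:2].C[B:5](C)[Cl:8]>>C[B:5](C)/[CH:2]=[C:4](/C(F)(F)F)[Cl:8]`: C2-B5 and C4-Cl8 form, and B5-Cl8 breaks. The step drawn here, read from left to right, is a haloboration of an alkyne, boron and the halogen adding to one side over four centres. The alkyne `[CH:2]#[C:4]C(F)(F)F` is trifluoropropyne, a chain of three carbons with a triple bond between C2 and C4. C2 is the terminal carbon and bears one hydrogen atom; C4 is the inner alkyne carbon and bears the trifluoromethyl group, whose carbon carries three fluorine atoms. The borane `C[B:5](C)[Cl:8]` is chlorodimethylborane, in which B5 carries three substituents: two methyl groups and Cl8. Each partner brings one bond to the exchange, the alkyne its triple bond and the borane its boron-chlorine bond. Both reactants are neutral and acyclic as drawn, and so is the product. In the product `C[B:5](C)/[CH:2]=[C:4](\[Cl:8])C(F)(F)F`, C2-C4 is a double bond. C2 bears hydrogen and the dimethylboryl group, C4 bears chlorine and the trifluoromethyl group, and B5 and Cl8 stand cis to each other across that double bond. Both barriers count from the separated molecules, at B3LYP-D3(BJ)/def2-SVP, with geometries and harmonic frequencies of that level, as ideal gases at 298.15 K and 1 atm each; in this class two molecules meet at the saddle point. The Gibbs free energy of activation is the electronic barrier plus the changes in zero-point energy and thermal enthalpy, plus the entropy term, which is minus the temperature times the change in entropy. +13.1 kcal/mol: that is the correction of this step, whose barrier is 19.0 kcal/mol in electronic energy and 32.1 kcal/mol in free energy. Two molecules become one unit at the saddle point, so free motion turns into vibration: the entropy term alone comes to +12.9 kcal/mol. In the 59 steps counted for this class the median correction is +12.3 kcal/mol, four in five from +10.4 kcal/mol to +13.9 kcal/mol; this step's correction lies inside that range. To estimate a further step of this class, add 12.3 kcal/mol to its electronic barrier and expect to be within 1.9 kcal/mol, as for at least four in five counted steps. Applied here the rule yields 31.3 kcal/mol, the calculation 32.1 kcal/mol; that leaves 0.8 kcal/mol, which is inside the margin.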